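`CC[C:5](=[O:9])/[CH:1]=[CH:4]\[O:8][C:2](C)=O>>CC/[C:5]([O:9][C:2](C)=O)=[CH:1]/[CH:4]=[O:8]`

`C[C:2](=O)[O:8]/[CH:4]=[CH:1]\[C:5](c1ccncc1)=[O:9]>>C[C:2](=O)[O:9]/[C:5](c1ccncc1)=[CH:1]\[CH:4]=[O:8]`

As drawn, from left to right, either reaction is a 1,5-shift of an acyl group between the two oxygens of an enol ester of a 1,3-dicarbonyl compound.

The two drawings differ in one thing: C5 carries an ethyl group in the ethyl member and a 4-pyridyl ring in the 4-pyridyl member. In that ring, the carbon joined to C5 stands opposite the nitrogen. The rest of the two reactants is the same. Each is a ketone, with C5 as its carbonyl carbon and O9 as its carbonyl oxygen. C5 is joined to C1, C1 is double-bonded to C4, and C4 carries O8, which holds an acetyl group through C2. In both members the acetyl group crosses from one oxygen to the other: O9-C2 forms and O8-C2 breaks. The chain between the two oxygens reorganises: C5-C1 rises to a double bond, C4-O8 rises to a double bond, O9-C5 drops to a single bond and C1-C4 drops to a single bond. C5 keeps the changed group and gains or loses no neighbour; it sits right next to O9, the oxygen that takes up the acetyl group. Each product is an aldehyde at C4, with O8 as its oxygen, and an enol ester at C5, through O9.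

One set of geometries, from the gas phase, serves both media; the barriers are told in electronic energy, all of them at B3LYP-D3(BJ)/def2-SVP; a barrier means, for both members, the height above the reactant at its lowest located minimum; gaps of 1.0 kcal/mol or less are left uncalled.

For the ethyl member the barrier in the gas phase is 15.5 kcal/mol, for the 4-pyridyl member it is 13.5 kcal/mol: the two lie 2.0 kcal/mol apart, and the 4-pyridyl member has the lower barrier.

The barriers in a conductor-like polarizable continuum model of toluene are 16.3 kcal/mol for the ethyl member and 14.4 kcal/mol for the 4-pyridyl member; the gap is 1.9 kcal/mol, and the lower barrier is the 4-pyridyl member's.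

Between the gas phase and the conductor-like model of toluene the two barriers move by +0.8 kcal/mol (the ethyl member) and +0.9 kcal/mol (the 4-pyridyl member); the gap between the two, counted as the 4-pyridyl member's barrier less the ethyl member's, changes from -2.0 kcal/mol to -1.9 kcal/mol, by 0.1 kcal/mol.

Among 311 counted pairs that 235 reactions of the class form, a gap moves by 0.2 kcal/mol in the median where a barrier moves by 0.3 kcal/mol (sizes alone), and by 0.5 kcal/mol or less in eight pairs of ten; among the 175 pairs with a called gap in the gas phase the order is the same in the conductor-like model of toluene for 158, the other way round for none and too close to call for 17; this pair is among those counted.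

Turning to a further pair of the class, the gap in the conductor-like model of toluene is usually found within 0.5 kcal/mol of the gap in the gas phase; the barriers themselves move somewhat further: 0.3 kcal/mol in the median against 0.2 kcal/mol, less than twice as far; what is counted is how the change of medium carries through a pair, not the error of the continuum model.

Here the gap moves by 0.1 kcal/mol and so lies within the 0.5 kcal/mol that eight of ten keep; the order of the two holds, with the 4-pyridyl member the lower in the gas phase as in the conductor-like model of toluene.

How often such an estimate holds was counted on some computed cases of the class; for further cases it may hold less often.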